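`C[Si](C)(C)Cc1ccc(-[c:1]2[n:4][s:3][c:6](=O)[o:7]2)s1`

I start with the groups. C1 carries a thiophene ring, and that thiophene carries a trimethylsilylmethyl group at the other carbon next to its sulfur. C6 carries a carbonyl oxygen and is bonded to S3 and O7. N4 is bonded to C1 and S3. I count five atoms in the ring. Here is the step as drawn: `C[Si](C)(C)Cc1ccc(-[c:1]2[n:4][s:3][c:6](=O)[o:7]2)s1>>C[Si](C)(C)Cc1ccc([C:1]#[N+:4][S-:3])s1.O=[C:6]=[O:7]`. As drawn, from left to right, this step is a loss of carbon dioxide from a 1,3,4-oxathiazol-2-one to a nitrile sulfide. I see two bonds break: C1-O7 and S3-C6. On the product side, C1-N4 is drawn as a triple bond and C6-O7 as a double bond.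

The forecaster reasoned that carbon dioxide would pay back a great deal of bond energy. The forecaster judged that the nitrile sulfide would be far less stable than the ring that held it. The forecaster concluded that the step should be uphill in electronic energy. The forecaster thought the thiophene ring should help a little with both the barrier and the reaction energy. The forecaster pictured two bonds lengthening at once, and it reasoned that such a ring should resist fragmentation.

Now I want the height of the climb, and I fix my convention. The level is ωB97M-V/def2-TZVP//B3LYP-D3(BJ)/def2-SVP in the gas phase and the energies are given in electronic energy, unless something else is named; a barrier is counted from the reactant at its lowest located minimum. The calculation finds a barrier in electronic energy above the reactant at its lowest located minimum at ωB97M-V/def2-TZVP//B3LYP-D3(BJ)/def2-SVP in the gas phase that comes to 41.0 kcal/mol. On the height of that climb, the blind forecast of 31.0 kcal/mol for the barrier in electronic energy above the reactant at its lowest located minimum at ωB97M-V/def2-TZVP//B3LYP-D3(BJ)/def2-SVP in the gas phase came out 10.0 kcal/mol too low.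

I keep the same saddle point and change the kind of energy, one step at a time. Zero-point energy is my next stop, and there I write down a barrier in electronic energy with zero-point energy above the reactant at its lowest located minimum at ωB97M-V/def2-TZVP//B3LYP-D3(BJ)/def2-SVP in the gas phase that comes to 38.9 kcal/mol. Enthalpy comes next, with a barrier in enthalpy above the reactant at its lowest located minimum at ωB97M-V/def2-TZVP//B3LYP-D3(BJ)/def2-SVP in the gas phase that comes to 39.4 kcal/mol. Then I reach a barrier in free energy (harmonic, 1 atm) above the reactant at its lowest located minimum at ωB97M-V/def2-TZVP//B3LYP-D3(BJ)/def2-SVP in the gas phase that comes to 37.3 kcal/mol.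

The soft vibrations need a word. The treatment of low modes after Grimme places each vibration's entropy between that of a harmonic oscillator and that of a free rotor, closer to the rotor the softer the vibration, while zero-point energy and enthalpy stay harmonic. With that treatment I have a barrier in free energy (low modes after Grimme, 1 atm) above the reactant at its lowest located minimum at ωB97M-V/def2-TZVP//B3LYP-D3(BJ)/def2-SVP in the gas phase that comes to 37.9 kcal/mol.

The standard state is my final switch. For the harmonic case I note a barrier in free energy (harmonic, 1 M) above the reactant at its lowest located minimum at ωB97M-V/def2-TZVP//B3LYP-D3(BJ)/def2-SVP in the gas phase that comes to 37.3 kcal/mol. For the Grimme case I note a barrier in free energy (low modes after Grimme, 1 M) above the reactant at its lowest located minimum at ωB97M-V/def2-TZVP//B3LYP-D3(BJ)/def2-SVP in the gas phase that comes to 37.9 kcal/mol.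

Where does the step lead? I start with a reaction energy of 7.8 kcal/mol in electronic energy between the minima at the two ends of the path at B3LYP-D3(BJ)/def2-SVP in the gas phase. I take a reaction energy of 17.5 kcal/mol in electronic energy between the minima at the two ends of the path at ωB97M-V/def2-TZVP//B3LYP-D3(BJ)/def2-SVP in the gas phase. I add a reaction energy of 21.8 kcal/mol in electronic energy between the separate, relaxed molecules of the two sides at ωB97M-V/def2-TZVP//B3LYP-D3(BJ)/def2-SVP in the gas phase. The blind forecast of 10.0 kcal/mol for the reaction energy in electronic energy between the separate, relaxed molecules of the two sides at ωB97M-V/def2-TZVP//B3LYP-D3(BJ)/def2-SVP in the gas phase came out 11.8 kcal/mol too low.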